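`C/[N+:5]([CH2-:4])=[CH:7]/C#N.C[C:8](C=O)=[CH2:9]>>C[N:5]1[CH2:4][CH2:9][C@:8](C)(C=O)[C@@H:7]1C#N`

`C/[N+:5]([CH2-:4])=[CH:7]/C#N.C[C:8](C#N)=[CH2:9]>>C[N:5]1[CH2:4][CH2:9][C@:8](C)(C#N)[C@@H:7]1C#N`

One class holds both reactions shown: taken from left to right as drawn, either one is a 1,3-dipolar cycloaddition of an azomethine ylide to an alkene.

The formyl member carries a formyl group on C8 where the cyano member carries a cyano group. The left-hand side of each reaction holds two molecules. One is the azomethine ylide, the same in both members: N5 bears the formal positive charge, a methyl group, the methylene end C4 with the formal negative charge, and a double bond to C7, which holds a cyano group. The other is an alkene in which the methylene carbon C9 is doubly bonded to C8, and C8 holds a methyl group and the changed group. The right-hand side of each reaction is one uncharged molecule with a five-membered ring. That ring runs from N5 through C4, C9, C8 and C7 back to N5. For both members, C7-C8 and C4-C9 are the new bonds, and no pair of bonded atoms comes apart. C8-C9 drops to a single bond, and the link between N5 and C7 is drawn single on the right-hand side. On both sides of each reaction the changed group is bonded directly to C8, an atom whose bonds change. On the right-hand side C8 is a ring carbon bonded to C7 and C9.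

Two reaction energies within 1.0 kcal/mol of each other are too close to call; otherwise the more negative one is named as the lower; one definition serves both members: right-hand side less left-hand side, taken between the separate, relaxed molecules of the two sides; at neither level is a structure relaxed again: reactants and products stand as optimised at B3LYP-D3(BJ)/def2-SVP; what is compared throughout is the electronic reaction energy in the gas phase.

At B3LYP-D3(BJ)/def2-SVP, -50.9 kcal/mol is computed as the reaction energy of the formyl member, -52.4 kcal/mol as that of the cyano member, so that the cyano member lies 1.5 kcal/mol lower.

At ωB97M-V/def2-TZVP the formyl member shows a reaction energy of -58.5 kcal/mol, the cyano member one of -59.9 kcal/mol; the cyano member's reaction energy is the lower of the two, by 1.4 kcal/mol.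

The cyano member's reaction energy less the formyl member's equals the energy of an exchange on paper, in which the cyano member's reaction runs forwards and the formyl member's backwards.

The shifts from B3LYP-D3(BJ)/def2-SVP to ωB97M-V/def2-TZVP are -7.6 kcal/mol (the formyl member) and -7.5 kcal/mol (the cyano member); the difference was -1.5 kcal/mol and becomes -1.4 kcal/mol: a change of 0.1 kcal/mol.

For 381 pairs from 354 reactions of the class, the median shift of a reaction energy is 6.8 kcal/mol in size, the median change of a difference 0.6 kcal/mol; eight in ten differences change by 1.3 kcal/mol or less; of 298 pairs with a lower member at B3LYP-D3(BJ)/def2-SVP, that member is still the lower at ωB97M-V/def2-TZVP in 265, the other one in 1, and the call is too close in 32; this pair was itself counted.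

For a pair of the class that was not counted, take the difference as it stands at B3LYP-D3(BJ)/def2-SVP and use that value at ωB97M-V/def2-TZVP: eight pairs out of ten stay within 1.3 kcal/mol; the lower member stays the lower in 265 of 298 pairs that can be ranked; single reaction energies are shifted at least twice as much, 6.8 kcal/mol against 0.6 kcal/mol in the median; what is measured is the change of level, not the error of either level.

The rule, applied to this pair, misses by 0.1 kcal/mol, within the 1.3 kcal/mol allowed; the cyano member stays the lower member, at B3LYP-D3(BJ)/def2-SVP and at ωB97M-V/def2-TZVP.

How often such an estimate holds was counted on some computed cases of the class; for further cases it may hold less often.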